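Which bonds change in the step `CC[C:6]1=[C:5](C(=O)OC)[C:3](=[O:2])[C:10](=[O:9])[N:1]1C>>CC/[C:6]([C:5](C(=O)OC)=[C:3]=[O:2])=[N:1]\C.[C-:10]#[O+:9]`, and how high is its barrier?

Start with the five-membered ring as drawn, and walk round it atom by atom. N1 carries a methyl group and is bonded to C6 and C10. C6 carries an ethyl group and is joined by a double bond to C5. C5 carries the methyl ester group and is bonded to C3. C3 is a ketone carbon bearing O2. C10 is an amide carbon bearing O9, and it closes the ring through its bond to N1. The ring therefore holds two neighbouring carbonyl groups, one at C3 and one at C10.

Now turn to the right-hand side. The small product, `[C-:10]#[O+:9]`, is carbon monoxide, and it consists of C10 and O9 alone. For that unit to leave, C10 must give up both of its ring bonds: N1-C10 breaks, and C10-C3 breaks. No new bond joins atoms that were apart as drawn, so the ring ends as the open chain `CC/C(=N\C)C(=C=O)C(=O)OC`.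

Next, count the valences at the two ring atoms left open. N1 has lost a bond and C3 has lost a bond, and the double bond between them in the ring path, at C5 and C6, shifts to supply both. N1-C6 rises to a double bond, which gives an imine that still has the methyl group on N1 and the ethyl group on C6. C5-C6 drops to a single bond. C3-C5 rises to a double bond, which gives a ketene unit running from C5 through C3 to O2, with the ester group still on C5. On the right, C10-O9 is drawn as a triple bond, with a formal minus on C10 and a formal plus on O9.

That settles the bonds, and the height of the barrier comes next.

No structure was relaxed in a solvent: each number there rests on single points at the gas-phase geometries and is set against the gas phase; energies are electronic, at B3LYP-D3(BJ)/def2-SVP, the barrier counted from the minimum at the reactant end of the path; 0.5 kcal/mol or less counts as about the same. In the calculation, this step has a barrier of 48.3 kcal/mol in the gas phase. For acetonitrile, the conductor-like model raises the barrier by 6.9 kcal/mol; SMD raises it by 8.2 kcal/mol. For toluene, the conductor-like model raises the barrier by 3.7 kcal/mol; SMD raises it by 5.0 kcal/mol. In the conductor-like model the barrier comes out 3.2 kcal/mol higher in acetonitrile than in toluene. By charge is meant the IAO charge. The labelled atoms are the five ring atoms N1, C3, C5, C6 and C10 with the carbonyl oxygens O2 and O9, and at them N1-C10 and C10-C3 break, N1-C6 and C3-C5 rise to double bonds, C5-C6 drops to a single bond, and C10-O9 ends as the triple bond of carbon monoxide. Signs aside, the labelled atoms bear 0.19 e less charge at the transition state than at the reactant end of the path. Take 100 steps computed alike whose labelled atoms bear over 0.10 e less charge, signs aside, at the transition state: acetonitrile in the conductor-like model lowers the barrier in 31 of them, leaves it about the same in 36 and raises it in 33; this step is among the 33 with the higher barrier; in SMD acetonitrile raises this step's barrier.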